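Look at the reaction as drawn, and start with the atoms that carry the change: `Fc1cccc([N:3]=[N+:5]=[N-:2])c1.C[C:6](CC#N)=[CH2:4]>>C[C@:6]1(CC#N)[N:3](c2cccc(F)c2)[N:5]=[N:2][CH2:4]1`. What sits on them? In the azide, N3 bears a benzene ring with a fluorine on it, N5 is the middle nitrogen with the formal plus charge, and N2 is the end nitrogen with the formal minus charge and no substituent. In the alkene, C6 carries a methyl group and a methylene with a cyano group on it, while C4 is a bare methylene end.

The step drawn here, read from left to right, is a 1,3-dipolar cycloaddition of an azide to an alkene.

Which bonds change? Compare the two sides and you see that the N3-C6 bond forms and the N2-C4 bond forms as well. On the alkene side, C6-C4 drops to a single bond. On the azide side, N3-N5 drops to a single bond.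

Now to the calculation. The saddle point and the minima on both sides were optimised at B3LYP-D3(BJ)/def2-SVP in gas phase, and at the saddle point the reacting atoms form a ring of five atoms. Every other level you meet today is a single point on those structures. That leaves two open questions for you. How high is the barrier at each level? And how far does each value differ from the one at the geometry's own level?

Energies are given in electronic energy at B3LYP-D3(BJ)/def2-SVP in the gas phase and a barrier is counted from the separated molecules, unless something else is named. Where do we begin? With the geometry's own level, and the calculation starts you off with a barrier of 12.3 kcal/mol at B3LYP-D3(BJ)/def2-SVP in the gas phase, in electronic energy, above the separated molecules. For the whole step, you get a -25.5 kcal/mol reaction energy at B3LYP-D3(BJ)/def2-SVP in the gas phase, in electronic energy, between the separate, relaxed molecules of the two sides.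

What if you take away the dispersion term and use B3LYP/def2-SVP? Now you have a barrier of 22.8 kcal/mol at B3LYP/def2-SVP//B3LYP-D3(BJ)/def2-SVP in the gas phase, in electronic energy, above the separated molecules. The whole step comes to a -16.3 kcal/mol reaction energy at B3LYP/def2-SVP//B3LYP-D3(BJ)/def2-SVP in the gas phase, in electronic energy, between the separate, relaxed molecules of the two sides. And the dispersion term itself? At B3LYP-D3(BJ)/def2-SVP, in electronic energy, the D3(BJ) dispersion term lowers the barrier, counted from the separated molecules, by 10.5 kcal/mol.

Next, what happens if you change the basis set? The calculation now gives a barrier of 16.5 kcal/mol at B3LYP-D3(BJ)/def2-TZVP//B3LYP-D3(BJ)/def2-SVP in the gas phase, in electronic energy, above the separated molecules. For the step as a whole you find a -18.6 kcal/mol reaction energy at B3LYP-D3(BJ)/def2-TZVP//B3LYP-D3(BJ)/def2-SVP in the gas phase, in electronic energy, between the separate, relaxed molecules of the two sides. How far is that barrier from our starting level? Set against B3LYP-D3(BJ)/def2-SVP, B3LYP-D3(BJ)/def2-TZVP//B3LYP-D3(BJ)/def2-SVP raises the barrier, counted from the separated molecules, by 4.2 kcal/mol; both barriers are in electronic energy in the gas phase.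

One name remains, PBE0-D3(BJ)/def2-TZVP. What does it deliver? You get a barrier of 16.1 kcal/mol at PBE0-D3(BJ)/def2-TZVP//B3LYP-D3(BJ)/def2-SVP in the gas phase, in electronic energy, above the separated molecules. The whole step stands at a -27.7 kcal/mol reaction energy at PBE0-D3(BJ)/def2-TZVP//B3LYP-D3(BJ)/def2-SVP in the gas phase, in electronic energy, between the separate, relaxed molecules of the two sides. And the shift? Set against B3LYP-D3(BJ)/def2-SVP, PBE0-D3(BJ)/def2-TZVP//B3LYP-D3(BJ)/def2-SVP raises the barrier, counted from the separated molecules, by 3.8 kcal/mol; both barriers are in electronic energy in the gas phase.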